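`CC(=O)OC[C:2]1=[CH:9][C@H:6](C)[S:3](=O)(=O)[CH2:8]1`

Both reactants are five-membered rings with one sulfur carrying two oxygens, one ring double bond and one methyl. S3 is bonded to C6, which carries the methyl, and to the methylene C8, while C9 and C2 complete the ring with the drawn double bond between them. The one difference is the group on C2: acetoxymethyl in `CC(=O)OC[C:2]1=[CH:9][C@H:6](C)[S:3](=O)(=O)[CH2:8]1`, 3-cyanophenyl in `C[C@H:6]1[CH:9]=[C:2](c2cccc(C#N)c2)[CH2:8][S:3]1(=O)=O`. C2 has no bond to S3; it stands next to C8 and C9, and both of its ring bonds change order. The step as drawn for the first member is `CC(=O)OC[C:2]1=[CH:9][C@H:6](C)[S:3](=O)(=O)[CH2:8]1>>CC(=O)OC[C:2](/[CH:9]=[CH:6]/C)=[CH2:8].O=[S:3]=O`. C6-S3 and C8-S3 break, C6-C9 and C2-C8 rise to double bonds, C9-C2 drops to a single bond, and sulfur dioxide leaves a diene behind.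

The forecaster thought the 3-cyanophenyl ring would share the pi system of the growing diene. It reasoned that this sharing should give the transition state some extra stabilization. The forecaster judged that the cyano group would dampen donation from the ring and would leave that sharing in place. To the forecaster, the acetoxymethyl group could act only inductively and would offer the diene nothing beyond a plain alkyl. The forecaster concluded that the 3-cyanophenyl member would have the lower barrier, and it expected a gap in that direction.

Barriers are counted from the reactant at its lowest located minimum; unless something else is named they are given in electronic energy, in the gas phase, at ωB97M-V/def2-TZVP//B3LYP-D3(BJ)/def2-SVP. The blind forecast that the 3-cyanophenyl member would have the lower barrier does not hold: the barrier in electronic energy above the reactant at its lowest located minimum at ωB97M-V/def2-TZVP//B3LYP-D3(BJ)/def2-SVP in the gas phase for the acetoxymethyl member, 30.7 kcal/mol, is lower than that for the 3-cyanophenyl member, 31.9 kcal/mol. On the size of the gap, the blind forecast of 1.2 kcal/mol for the gap by which the 3-cyanophenyl member would lie below the other, both barriers taken in electronic energy above the reactant at its lowest located minimum at ωB97M-V/def2-TZVP//B3LYP-D3(BJ)/def2-SVP in the gas phase, came out 2.4 kcal/mol too large. In the calculation, the barrier in electronic energy above the reactant at its lowest located minimum at ωB97M-V/def2-TZVP//B3LYP-D3(BJ)/def2-SVP in the gas phase of the 3-cyanophenyl member lies 1.2 kcal/mol above that of the acetoxymethyl member.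

Now the transition states. Bond orders are Wiberg bond orders in the IAO basis and charges are IAO charges, at B3LYP-D3(BJ)/def2-SVP. C2 is bonded to C8, and C8 holds one of the two breaking bonds. The bond to ask about is C8-S3. Set against C6-S3, at the transition state of the 3-cyanophenyl member, C8-S3 is less advanced than C6-S3. Next question: how evenly do the two breaking bonds move? The synchronicity at the transition state of the 3-cyanophenyl member, 0.76, is smaller than that at the transition state of the acetoxymethyl member, 0.87. At C8 itself, the charge on C8 at the transition state of the 3-cyanophenyl member, -0.37 e, is more negative than that at the transition state of the acetoxymethyl member, -0.34 e. The two members are about the same in the mean share of their change in bond order that the two breaking bonds have made, the charge on C6 and the charge on S3, all at the transition state. The transition state is central in both members.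

At the end of the step, the reaction energy in electronic energy between the separate, relaxed molecules of the two sides at ωB97M-V/def2-TZVP//B3LYP-D3(BJ)/def2-SVP in the gas phase for the acetoxymethyl member, 17.7 kcal/mol, and that for the 3-cyanophenyl member, 17.2 kcal/mol, are about the same. Last, for the geometry's own level, the barrier in electronic energy above the reactant at its lowest located minimum at B3LYP-D3(BJ)/def2-SVP in the gas phase for the 3-cyanophenyl member, 18.9 kcal/mol, is higher than that for the acetoxymethyl member, 16.2 kcal/mol.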